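In `CO[C:5](=[CH2:9])[O:4][CH2:6][C:3]#[C:7]C1CCC1`, C5 carries a methoxy group and a double bond to the methylene carbon C9, and O4 links C5 to the methylene carbon C6. C6 stands next to the alkyne carbon C3, whose triple bond runs to C7, and C7 bears the cyclobutyl ring. The step as drawn is `CO[C:5](=[CH2:9])[O:4][CH2:6][C:3]#[C:7]C1CCC1>>CO[C:5]([CH2:9][C:7](C1CCC1)=[C:3]=[CH2:6])=[O:4]`. As drawn, from left to right, this step is a propargyl Claisen-type [3,3]-sigmatropic rearrangement to an allene.

Which bonds must change? C9-C7 forms and O4-C6 breaks. In the drawn product, C5-O4 rises to a double bond, C6-C3 rises to a double bond, C3-C7 drops from a triple to a double bond and C9-C5 drops to a single bond. The ester group now sits on the methylene carbon C9, and C6, C3 and C7 make up the allene, with the cyclobutyl ring still on C7. The reacting atoms form a ring of six atoms at the transition state.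

What should the structures lead one to anticipate? One would expect a cyclic shift that runs in a single stage with no intermediate. The forecaster reasoned that the methoxy group on C5 would make C9 a stronger nucleophile and ease the loosening of O4-C6, so that O4-C6 should change first. The forecaster judged that forcing a linear alkyne carbon into an allene would cost energy, and it reasoned that this should keep the barrier from falling too far. The forecaster argued that the new ester carbonyl at O4 should make the step exothermic, and that the transition state should therefore be early.

For everything that comes next, the level is B3LYP-D3(BJ)/def2-SVP in the gas phase, the energies are given in electronic energy and a barrier is counted from the minimum at the reactant end of the path, unless something else is named, and the charges are IAO charges and the bond orders are of Wiberg's kind, in the IAO basis. Where do C9-C7 and O4-C6 stand near the start of the stretch? 4% of the way along the stretch of the path in which the bonds change, the electronic energy at B3LYP-D3(BJ)/def2-SVP in the gas phase lies 10.6 kcal/mol above the minimum at the reactant end of the path; C9-C7 measures 2.67 Å (bond order 0.05), O4-C6 measures 1.48 Å (0.85).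

How high is the barrier? The climb comes out as a barrier of 21.7 kcal/mol above the minimum at the reactant end of the path, in electronic energy at ωB97M-V/def2-TZVP//B3LYP-D3(BJ)/def2-SVP in the gas phase. The optimised path itself has a barrier of 17.3 kcal/mol above the minimum at the reactant end of the path, in electronic energy at B3LYP-D3(BJ)/def2-SVP in the gas phase. The blind forecast of 23.0 kcal/mol for the barrier in electronic energy above the minimum at the reactant end of the path at B3LYP-D3(BJ)/def2-SVP in the gas phase lies 5.7 kcal/mol over the calculated value.

Where does the transition state lie? The transition state comes at 36% of the stretch of the path in which the bonds change. Regarding its position, the blind forecast that the transition state would be early holds: early or late is judged here by the bond orders: on average the two forming and breaking bonds have come 33% of their way at the transition state (early under 40%, late over 60%), which makes it early; the place on the way, in per cent of the stretch, is a second measure.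

Do O4-C6 and C9-C7 change together or one after the other? O4-C6 has made half of its change by 43% of the stretch of the path in which the bonds change, and C9-C7 has made half of its change by 51% of that stretch. The blind forecast that O4-C6 would change before C9-C7 along the path has the numbers leaning in its favour: they put O4-C6 ahead, though not by enough on every measure for a firm call. Concerning the stages of the path, the forecast that the path would run in one stage holds: along the path the bonds change in one stage.

How do C9-C7 and O4-C6 look past the saddle point? 75% of the way along the stretch of the path in which the bonds change, the electronic energy at B3LYP-D3(BJ)/def2-SVP in the gas phase lies 4.5 kcal/mol below the minimum at the reactant end of the path; C9-C7 measures 1.84 Å (bond order 0.77), O4-C6 measures 2.14 Å (0.12). The point at 75% of that stretch is not the path's end: its energy stands 37.1 kcal/mol above the minimum at the product end of the path. The step has a -41.6 kcal/mol reaction energy between the minima at the two ends of the path, in electronic energy at B3LYP-D3(BJ)/def2-SVP in the gas phase.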